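`C/[N:1]=[N+:8](\C)[N-:5]C(=O)C(F)(F)F.C[CH:4]=[CH2:7]>>C[N:1]1[N:8](C)[N:5](C(=O)C(F)(F)F)[C@@H:4](C)[CH2:7]1`

`CCOC(=O)[N-:5]/[N+:8](C)=[N:1]/C.C[CH:4]=[CH2:7]>>CCOC(=O)[N:5]1[N:8](C)[N:1](C)[CH2:7][C@@H:4]1C`

As drawn, from left to right, either reaction is a 1,3-dipolar cycloaddition of an azimine to an alkene.

Both reactions use the same alkene, propene, and the same three-nitrogen chain: the trifluoroacetyl member and the ethoxycarbonyl member share every reacting atom. In that chain N1 carries a methyl group and is double-bonded to N8, N8 carries a second methyl group and the formal plus charge, and N5 carries the formal minus charge. In propene, C7 is the methylene end of the double bond and C4 is the carbon that bears the methyl group. Two bonds form: N1-C7 and N5-C4. No bond breaks as drawn. N1-N8 drops to a single bond, and C7-C4 drops to a single bond. The one group that is changed stands on N5, an atom that gains a bond: the trifluoroacetyl member has a trifluoroacetyl group there, and the ethoxycarbonyl member has an ethoxycarbonyl group. Each of these groups is joined to N5 through its carbonyl carbon. The products are neutral five-membered rings of N1, N8, N5, C4 and C7, with methyl groups on N1, N8 and C4 and the changed group on N5.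

The zero of both barriers is the separated molecules; the numbers compared are barriers at B3LYP-D3(BJ)/def2-SVP in the gas phase; gaps of 1.0 kcal/mol or less are left uncalled; the geometries come from B3LYP-D3(BJ)/def2-SVP for both kinds of energy, the harmonic frequencies from the same level; for the free energies every molecule counts as an ideal gas at 1 atm and 298.15 K; two freely moving molecules have become one body at the saddle point, which trades translation and rotation for vibration, and the free energy counts this trade where the electronic energy does not. The trifluoroacetyl member comes to a barrier of 4.5 kcal/mol in electronic energy, the ethoxycarbonyl member to one of 4.0 kcal/mol, a gap of 0.5 kcal/mol: too close to call. In free energy the calculation gives 20.3 kcal/mol for the trifluoroacetyl member and 18.8 kcal/mol for the ethoxycarbonyl member: the two lie 1.5 kcal/mol apart, and the ethoxycarbonyl member has the lower barrier. Going from electronic energy to free energy, the barrier of the trifluoroacetyl member moves by +15.8 kcal/mol, that of the ethoxycarbonyl member by +14.8 kcal/mol; the ethoxycarbonyl member's barrier less the trifluoroacetyl member's makes a gap of -0.5 kcal/mol before the change and of -1.5 kcal/mol after, a move of 1.0 kcal/mol. Across 189 counted pairs of 162 reactions in this class, by size, the median move is 15.6 kcal/mol for a barrier and 0.5 kcal/mol for a gap, and eight gaps of ten move by 1.0 kcal/mol or less; among the 117 pairs with a called gap in electronic energy the order is the same in free energy for 98, the other way round for none and too close to call for 19; the count holds this pair too. As for a further pair of this class, the gap in free energy is estimated as the gap in electronic energy, plus or minus 1.0 kcal/mol in eight cases of ten; a barrier by itself moves by 15.6 kcal/mol in the median, at least twice as far as a gap (0.5 kcal/mol); none of these numbers says how accurate the harmonic treatment is. This pair's gap moves by 1.0 kcal/mol, within the 1.0 kcal/mol that eight of ten keep; and an order that cannot be called in electronic energy is called in free energy: the lower barrier is the ethoxycarbonyl member's.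

How often such an estimate holds was counted on some computed cases of the class; for further cases it may hold less often.

On the same geometries the more reliable ωB97M-V/def2-TZVP gives electronic barriers of 12.6 kcal/mol for the trifluoroacetyl member and 11.0 kcal/mol for the ethoxycarbonyl member. By those values the ethoxycarbonyl member has the lower barrier.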